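Seeing `C[O:4][CH:9](C)[CH3:6].[H]/[N:7]=[CH:2]\N>>C[CH:9]=[CH2:6].C[O:4][CH:2](N)[NH2:7]`, the forecaster pictured a double group transfer across one cyclic arrangement of atoms.

What do the drawn structures fix? Partner A is `C[O:4][CH:9](C)[CH3:6]`, which bears O4, C6, H6 and C9, and partner B is `[H]/[N:7]=[CH:2]\N`, which bears C2 and N7. In partner A, O4 carries a methyl group and is joined to C9. C9 also bears a second methyl group and C6, and H6 is one of the three hydrogens on C6. In partner B, C2 carries an amino group and is double-bonded to N7. Two bonds form, H6-N7 and O4-C2. Two bonds break, C6-H6 and C9-O4. C2-N7 drops to a single bond, and C9-C6 rises to a double bond.

How high would such a step be? The forecaster reasoned that moving a heavy group to carbon would be costly. O4 would have to be partly bonded to two carbons at once. H6 would likewise have to be shared between carbon and nitrogen. The forecaster expected no great help from charge. The amino group on C2 should make that carbon a poor acceptor for O4. The forming alkene should draw only weak support from its methyl group. The forecaster judged the barrier from these costs.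

What should the transition state look like? The forecaster reasoned that the step would be close to neutral in energy. Such a step should have a central transition state, with both migrating groups about midway. The forecaster expected C9-O4 to be stretched well beyond its normal length but not yet dissociated. H6 should be roughly shared between C6 and N7.

What does the calculation locate? The optimised saddle point carries a single imaginary frequency of 863i cm-1.

How high does it lie? Unless something else is named, an energy here is an electronic energy at ωB97M-V/def2-TZVP on geometries from B3LYP-D3(BJ)/def2-SVP in the gas phase, and a barrier is counted from the separated molecules. The geometry calculation itself carries a 51.1 kcal/mol barrier in electronic energy above the separated molecules at B3LYP-D3(BJ)/def2-SVP in the gas phase. The 79.7 kcal/mol of electronic energy to distort partner A, the 4.9 kcal/mol of electronic energy to distort partner B and the electronic interaction energy of -33.5 kcal/mol between them add up to the barrier of 51.1 kcal/mol in electronic energy above the separated molecules at B3LYP-D3(BJ)/def2-SVP in the gas phase. On the convention set out above, the climb comes out as a 59.7 kcal/mol barrier in electronic energy above the separated molecules at ωB97M-V/def2-TZVP//B3LYP-D3(BJ)/def2-SVP in the gas phase. The blind forecast of 50.0 kcal/mol for the barrier in electronic energy above the separated molecules at ωB97M-V/def2-TZVP//B3LYP-D3(BJ)/def2-SVP in the gas phase was 9.7 kcal/mol too low.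

What are the lengths of the bonds that change? The path starts with C9-O4 at 1.43 Å at the reactant end of the path and arrives at C9-O4 at 1.91 Å at the transition state. The forecast of 2.05 Å for C9-O4 was 0.14 Å too long, which counts as a hit. The product side of the hydrogen transfer has H6-N7 at 1.02 Å at the product end of the path, and the saddle point has H6-N7 at 1.17 Å at the transition state. The forecast of 1.35 Å for H6-N7 was 0.18 Å too long. The hydrogen's old bond goes from C6-H6 at 1.10 Å at the reactant end of the path to C6-H6 at 1.59 Å at the transition state. The bond to the amidine carbon stands at O4-C2 at 2.24 Å on the way to O4-C2 at 1.46 Å at the product end of the path.

Which bonds carry the motion across the saddle point? On the hydrogen's side, C6-H6 makes up 59% of the stretching of the four forming and breaking bonds in the imaginary mode, and H6-N7 makes up 35% of the stretching of the four forming and breaking bonds in the imaginary mode. On the oxygen's side, C9-O4 makes up 5% of the stretching of the four forming and breaking bonds in the imaginary mode, and O4-C2 makes up 2% of the stretching of the four forming and breaking bonds in the imaginary mode.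

How far has each bond come at the saddle point? By bond order is meant the Wiberg bond order in the IAO basis, by charge the IAO charge, at B3LYP-D3(BJ)/def2-SVP. For the hydrogen's two bonds, C6-H6 has covered 70% of the way to its product bond order at the transition state, and H6-N7 has covered 65% of the way to its product bond order. For the oxygen's two bonds, C9-O4 has covered 52% of the way to its product bond order, and O4-C2 has covered 20% of the way to its product bond order. The four forming and breaking bonds have made 52% of their change in bond order on average. The structure has a synchronicity of 0.79 at the transition state. The blind forecast that the transition state would be central holds: this is a central transition state.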